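The first thought on seeing `C/[C:4](c1cccc(Cl)c1)=[S+:3]\[O-:1].FC(F)(F)[C:2]#[CH:5]>>C[C@:4]1(c2cccc(Cl)c2)[S:3][O:1][CH:5]=[C:2]1C(F)(F)F` would be of a three-atom unit of carbon, sulfur and oxygen closing onto a two-carbon partner. The step drawn here, read from left to right, is a 1,3-dipolar cycloaddition of a sulfine (a thiocarbonyl oxide) to an alkyne. Partner A is `C/[C:4](=[S+:3]\[O-:1])c1cccc(Cl)c1`, which bears O1, S3 and C4, and partner B is `[CH:5]#[C:2]C(F)(F)F`, which bears C2 and C5. In partner A, C4 carries a methyl group and a chlorophenyl ring and is joined to S3, and S3 is joined to O1. The drawing places a formal positive charge on S3 and a formal negative charge on O1. In partner B, C2 carries the trifluoromethyl group and C5 carries the terminal hydrogen. Two bonds form, C4-C2 and O1-C5, and the product holds a five-membered ring of C4, S3, O1, C5 and C2. C4-S3 is drawn double on the left and single on the right, and C2-C5 is drawn triple on the left and double on the right.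

The forecaster reasoned that O1 would be the most nucleophilic site of the dipole because of its negative charge. It reasoned that the trifluoromethyl group would pull electrons from the alkyne and make C5 the electrophilic end. O1-C5 should therefore be the shorter and more developed bond at the transition state. The forecaster assumed that C4 would resist the approach as a quaternary centre in the making. It assumed that the trifluoromethyl group on C2 and a weaker electronic drive would keep C4-C2 long. For the barrier, the forecaster judged that the sulfine should be a reasonably good dipole and that the alkyne should be activated. It reasoned that the lost conjugation with the aryl ring and the demands of the carbon terminus would both cost energy. The forecaster concluded that the transition state would be central, with one forming bond ahead of the other and the ring only partly pyramidalized.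

The path runs in one stage. How long are the two new bonds at the saddle point? Between C4 and C2 the optimised structure has a C4-C2 distance of 2.40 Å at the transition state. The forecast of 2.50 Å for C4-C2 came out 0.10 Å too long, which counts as a hit. Across the other end of the ring the same geometry shows an O1-C5 distance of 1.99 Å. The forecast of 2.05 Å for O1-C5 came out 0.06 Å too long, which counts as a hit. Next along the path come a C4-C2 distance of 1.53 Å at the product end of the path and an O1-C5 distance of 1.34 Å.

How high is the climb to that saddle point? What follows is electronic energy at ωB97X-D/def2-TZVP on geometries from B3LYP-D3(BJ)/def2-SVP in the gas phase wherever nothing else is named, with each barrier counted from the separated molecules. The climb comes out as a barrier in electronic energy above the separated molecules at ωB97X-D/def2-TZVP//B3LYP-D3(BJ)/def2-SVP in the gas phase that comes to 21.1 kcal/mol. The blind forecast of 20.0 kcal/mol for the barrier in electronic energy above the separated molecules at ωB97X-D/def2-TZVP//B3LYP-D3(BJ)/def2-SVP in the gas phase came out 1.1 kcal/mol too low, which counts as a hit. Once the ring has closed, the calculation arrives at a -51.1 kcal/mol reaction energy in electronic energy between the separate, relaxed molecules of the two sides at ωB97X-D/def2-TZVP//B3LYP-D3(BJ)/def2-SVP in the gas phase.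

Which pairing of frontier orbitals has the narrower gap? For the two partners, the gap from the HOMO of partner B to the LUMO of partner A at B3LYP-D3(BJ)/def2-SVP, 6.3 eV, is larger than the gap from the HOMO of partner A to the LUMO of partner B at B3LYP-D3(BJ)/def2-SVP, 6.0 eV. How much charge passes between them? By bond order is meant the Wiberg bond order in the IAO basis, by charge the IAO charge, at B3LYP-D3(BJ)/def2-SVP. Partner A has given up 0.08 e of charge at the transition state, and partner B has taken up 0.08 e of charge at the transition state.

How far have the bonds come at that point? The bond order of C4-C2 at the transition state, 0.25, is smaller than that of O1-C5, 0.37. Among the reacting atoms the computed structure also has a C4-S3 bond order of 1.29 at the transition state, a C2-C5 bond order of 2.45 and an S3-O1 bond order of 1.12. C4-C2 has covered 25% of the way to its product bond order, and O1-C5 has covered 32% of the way to its product bond order. The two forming bonds have made 29% of their change in bond order on average, and the calculation assigns a synchronicity of 0.88 at the transition state. The blind forecast that the transition state would be central does not hold: the transition state is early.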